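I start with what the four paths share. The partners are the same every time: the diene `Br[C:7]([CH:2]=[CH2:1])=[CH2:3]` and the dienophile `FC(F)[CH:9]=[O:4]`. In the diene, bromine stands on C7. C7 is bonded to C2 and doubly bonded to C3, and C2 is doubly bonded to C1. In the dienophile, C9 carries the difluoromethyl group and is doubly bonded to O4. I read the drawn changes next. Two bonds form on each path, and each product holds a ring of six atoms. C2-C7 rises to a double bond. C1-C2 drops to a single bond. C7-C3 drops to a single bond. C9-O4 drops to a single bond.

Now the fork. The diene has two ends, C1 and C3, and the dienophile can meet them in two ways. One way is drawn in `Br[C:7]([CH:2]=[CH2:1])=[CH2:3].FC(F)[CH:9]=[O:4]>>FC(F)[C@@H:9]1[CH2:1][CH:2]=[C:7](Br)[CH2:3][O:4]1`. There C1-C9 forms and C3-O4 forms. Bromine ends up on C7, C7 is bonded to C3, and C3 is bonded to O4. These are the para paths. The other way is drawn in `Br[C:7]([CH:2]=[CH2:1])=[CH2:3].FC(F)[CH:9]=[O:4]>>FC(F)[C@H:9]1[CH2:3][C:7](Br)=[CH:2][CH2:1][O:4]1`. There C3-C9 forms and C1-O4 forms. C7 is again bonded to C3, and C3 is now bonded to C9. These are the meta paths. Each pair splits once more, and that split goes by name alone: exo and endo. The new bonds stay the same across it. That gives me four names: exo para, exo meta, endo meta, endo para.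

I write down what is open. How far have the new bonds come at each transition state? How high is each barrier? Does the split between para and meta count for anything in the barriers? Does the split between exo and endo? I keep those questions open and walk each path.

On every path, the reacting atoms form a ring of six atoms at the transition state. Bond orders are Wiberg bond orders in the IAO basis, at B3LYP-D3(BJ)/def2-SVP. I begin with exo para. Its optimised structure has C1-C9 at 2.09 Å and C3-O4 at 2.05 Å at the transition state of the exo para path. There, the two forming bonds have made 39% of their change in bond order on average. Next I take exo meta. The saddle point has C3-C9 at 2.05 Å and C1-O4 at 2.10 Å at the transition state of the exo meta path. Here, the two forming bonds have made 39% of their change in bond order on average. Now endo meta. I find C3-C9 at 2.02 Å and C1-O4 at 2.11 Å at the transition state of the endo meta path. At this point, the two forming bonds have made 39% of their change in bond order on average. Endo para remains. Its structure has C1-C9 at 2.03 Å and C3-O4 at 2.08 Å at the transition state of the endo para path. Here, the two forming bonds have made 40% of their change in bond order on average.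

That covers the geometries, and I move to the heights. Unless the sentence names something else, read every energy as electronic energy at ωB97M-V/def2-TZVP on geometries from B3LYP-D3(BJ)/def2-SVP in the gas phase and every barrier as measured from the separated molecules. In rising order of the barrier in electronic energy above the separated molecules at ωB97M-V/def2-TZVP//B3LYP-D3(BJ)/def2-SVP in the gas phase: the endo meta path, 19.0 kcal/mol, and the exo meta path, 19.0 kcal/mol, about the same; the endo para path, 20.8 kcal/mol, and the exo para path, 21.3 kcal/mol, about the same. I look inside the meta pair. There, the barrier in electronic energy above the separated molecules at ωB97M-V/def2-TZVP//B3LYP-D3(BJ)/def2-SVP in the gas phase of the endo meta path and that of the exo meta path lie 0.0 kcal/mol apart, which counts as about the same. I commit to that reading: the exo meta path and the endo meta path lie too close to name a winner. Now I cross the fork. In the exo pair, the barrier in electronic energy above the separated molecules at ωB97M-V/def2-TZVP//B3LYP-D3(BJ)/def2-SVP in the gas phase of the exo para path lies 2.3 kcal/mol above that of the exo meta path. I set endo para beside exo meta as well: the barrier in electronic energy above the separated molecules at ωB97M-V/def2-TZVP//B3LYP-D3(BJ)/def2-SVP in the gas phase of the endo para path lies 1.8 kcal/mol above that of the exo meta path. Over the four paths, the calculation has a range of 2.3 kcal/mol between the lowest and the highest value of the barrier in electronic energy above the separated molecules at ωB97M-V/def2-TZVP//B3LYP-D3(BJ)/def2-SVP in the gas phase in the series.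

What about the products? In rising order of the reaction energy in electronic energy between the separate, relaxed molecules of the two sides at ωB97M-V/def2-TZVP//B3LYP-D3(BJ)/def2-SVP in the gas phase: the endo meta path, -34.7 kcal/mol, and the exo meta path, -34.7 kcal/mol, and the endo para path, -34.6 kcal/mol, and the exo para path, -34.6 kcal/mol, about the same.

Now I ask what sets the transition states apart, one question at a time. Where on the path do they stand? The transition state is early in all four paths. Which of the two new bonds has come further on the endo meta path? At the transition state of the endo meta path, C1-O4 is less advanced than C3-C9. How even is the bond making on each path? The para pair has a synchronicity of 0.89 at the transition state of the exo para path and a synchronicity of 0.85 at the transition state of the endo para path. The meta pair has a synchronicity of 0.81 at the transition state of the exo meta path and a synchronicity of 0.79 at the transition state of the endo meta path.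

One last question: how do the barriers look at the level that produced the geometries? Exo meta has a barrier of 12.2 kcal/mol in electronic energy above the separated molecules at B3LYP-D3(BJ)/def2-SVP in the gas phase on the exo meta path. Endo meta has a barrier of 12.9 kcal/mol in electronic energy above the separated molecules at B3LYP-D3(BJ)/def2-SVP in the gas phase on the endo meta path. Endo para has a barrier of 14.8 kcal/mol in electronic energy above the separated molecules at B3LYP-D3(BJ)/def2-SVP in the gas phase on the endo para path. Exo para has a barrier of 14.4 kcal/mol in electronic energy above the separated molecules at B3LYP-D3(BJ)/def2-SVP in the gas phase on the exo para path.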